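`[H]/N=[C:3](\[N:6]=[C:7](/C)N)[CH2:5]N`

Start with the ring of four reacting atoms at the saddle point, C3, N6, C7 and C5, and with the reaction as drawn: `[H]/N=[C:3](\[N:6]=[C:7](/C)N)[CH2:5]N>>C[C@@:7](N)([N:6]=[C:3]=N)[CH2:5]N`. A class here gathers steps in which the same bonds change; in this step a carbon-carbon bond forms, a carbon-carbon bond breaks, a carbon-nitrogen single bond becomes a double bond and a carbon-nitrogen double bond becomes a single bond; its fellow members are steps that start from one molecule, from two public data sets, recomputed here. The class takes in which changing bonds share an atom and leaves out all else in a structure; in size the members go up to 10 non-hydrogen atoms.

Now the reactant, for my own reference. It is an open chain with no ring, built around N6, the nitrogen that links C3 and C7. C3 carries a double bond to an imine nitrogen, and that nitrogen bears one hydrogen. C3 also carries C5, a methylene carbon with a primary amino group on it, and has a single bond to N6. C7 is joined to N6 by a double bond and carries a methyl group and an amino group. Along the chain, C3 and N6 stand between C5 and C7, and the drawing has no bond between those two ends.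

The changes: C5-C7 forms and C5-C3 breaks, which puts the aminomethyl group on C7 in place of C3. C3-N6 rises to a double bond, and C7-N6 drops to a single bond. New in the product is a carbodiimide unit: C3 now bears two double bonds, one to N6 and one to the imine nitrogen. C7 now bears four single bonds, to the methyl group, the amino group, C5 and N6, and it is drawn as a stereocentre of one configuration.

The two barriers are taken from the minimum at the reactant end of the path; one level serves throughout, B3LYP-D3(BJ)/def2-SVP, for geometries and harmonic frequencies too; free energies are for an ideal gas at 1 atm, 298.15 K; in this class one molecule passes through the saddle point. A Gibbs free energy of activation adds to the electronic barrier the changes in zero-point energy, thermal enthalpy and, times minus the temperature, entropy. This step has an electronic barrier of 79.8 kcal/mol; in free energy it stands at 77.9 kcal/mol: a correction of -1.9 kcal/mol. -2.2 kcal/mol is the median correction over 139 of the class's steps, and -4.0 kcal/mol to -0.6 kcal/mol holds four in five of them; the step told here lies inside that range. On a further step of the class take 2.2 kcal/mol off the electronic barrier and keep a margin of 1.8 kcal/mol: that held in at least four of five counted steps. Here: 77.6 kcal/mol with the median correction, 77.9 kcal/mol by the calculation: 0.3 kcal/mol apart, inside the margin.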